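`N#CC[C:1]1=[CH:7][CH:6]=[CH:3][CH2:5][S:8]1`

The six-membered ring of the reactant holds one sulfur, S8, with a carbon on either side of it. C1 carries the cyanomethyl group and a double bond to C7, while C5 is the saturated methylene carbon, joined to C3. A second double bond links C6 and C3. Drawn out, the reaction is `N#CC[C:1]1=[CH:7][CH:6]=[CH:3][CH2:5][S:8]1>>N#CC[C:1](/[CH:7]=[CH:6]\[CH:3]=[CH2:5])=[S:8]`. As drawn, from left to right, this step is a six-electron ring opening of a 2H-thiopyran, in which the bond from sulfur to the saturated ring carbon breaks, to an open-chain thiocarbonyl compound with a cis middle double bond. S8-C5 breaks. S8-C1 rises to a double bond, C3-C5 rises to a double bond and C6-C7 rises to a double bond. C3-C6 drops to a single bond and C7-C1 drops to a single bond.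

From the structures one would expect the open form to lie uphill, since a thiocarbonyl pi bond should be weak beside the carbon-sulfur sigma bond it replaces. The forecaster reasoned that the cost of this weak pi bond would raise the transition state, and it guessed a barrier typical of a concerted opening to a less stable open-chain compound. A step that runs uphill should have a transition state resembling the open form, with S8-C5 stretched and the pi system largely redistributed, so a late position would follow. The forecaster pictured a single smooth concerted motion, so the path should run in one stage with no intermediate or shoulder.

Unless the sentence names something else, read every energy as electronic energy at B3LYP-D3(BJ)/def2-SVP in the gas phase and every barrier as measured from the minimum at the reactant end of the path. By bond order is meant the Wiberg bond order in the IAO basis, by charge the IAO charge. Along the path, S8-C5 is the bond to look at. At 3% of the stretch of the path in which the bonds change, the electronic energy at B3LYP-D3(BJ)/def2-SVP in the gas phase is 7.4 kcal/mol above the minimum at the reactant end of the path, with S8-C5 at 1.97 Å (bond order 0.94). Where does the transition state lie? 71% of the stretch of the path in which the bonds change lies before the transition state. For the saddle point, the blind forecast that the transition state would be late holds: early or late is judged here by the bond order: the breaking bond has come 75% of its way at the transition state (early under 40%, late over 60%), which makes it late; the place on the way, in per cent of the stretch, is a second measure. How high does the saddle point stand? The climb comes out as a barrier of 33.9 kcal/mol at ωB97M-V/def2-TZVP//B3LYP-D3(BJ)/def2-SVP in the gas phase, in electronic energy, above the minimum at the reactant end of the path. The path's own figure is a barrier of 26.0 kcal/mol at B3LYP-D3(BJ)/def2-SVP in the gas phase, in electronic energy, above the minimum at the reactant end of the path. On that height, the blind forecast of 28.0 kcal/mol for the barrier in electronic energy above the minimum at the reactant end of the path at B3LYP-D3(BJ)/def2-SVP in the gas phase was 2.0 kcal/mol too high, which counts as a hit. The blind forecast that the path would run in one stage holds: along the path the bonds change in one stage. The bond to read next is again S8-C5. At 98% of the stretch of the path in which the bonds change, the electronic energy at B3LYP-D3(BJ)/def2-SVP in the gas phase is 24.7 kcal/mol above the minimum at the reactant end of the path, with S8-C5 at 2.85 Å (bond order 0.14). The point at 98% of that stretch is not the path's end: its energy stands 3.4 kcal/mol above the minimum at the product end of the path. The step comes with a 21.3 kcal/mol reaction energy at B3LYP-D3(BJ)/def2-SVP in the gas phase, in electronic energy, between the minima at the two ends of the path.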